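`CC(C)C[C@@:5]1(C)[CH:3]=[CH:6][CH2:2][S:4]1(=O)=O>>CC(C)C/[C:5](C)=[CH:3]/[CH:6]=[CH2:2].O=[S:4]=O`

`C[C@:5]1(c2ccc(C#N)cc2)[CH:3]=[CH:6][CH2:2][S:4]1(=O)=O>>C/[C:5](c1ccc(C#N)cc1)=[CH:3]\[CH:6]=[CH2:2].O=[S:4]=O`

Each of the two reactions drawn here, read from left to right, is a cheletropic loss of sulfur dioxide from a 3-sulfolene to a diene.

The ring is common to the isobutyl member and the 4-cyanophenyl member: five atoms in the order C5, C3, C6, C2, S4, closed by the bond from S4 back to C5. S4 is a sulfone sulfur carrying two oxygen atoms, each drawn with a double bond. C2 is a methylene carbon, C3 and C6 each carry one hydrogen and are joined by the ring's double bond, and C5 is a quaternary carbon that carries a methyl group in both members. In each reaction two bonds break, C5-S4 and C2-S4, and S4 leaves the carbon chain with its two oxygen atoms. No new bond joins atoms that were apart in the reactant. Within the carbon chain, C5-C3 rises to a double bond, C6-C2 rises to a double bond, and C3-C6 drops to a single bond. One group is changed, and it stands on C5, an atom that loses its bond to S4. In the isobutyl member that group is a four-carbon alkyl chain, joined to C5 through its methylene carbon and branched at the next carbon. In the 4-cyanophenyl member it is a benzene ring joined directly to C5, with a cyano group at the ring position opposite that link. The products of each reaction are sulfur dioxide and a diene whose chain runs C5, C3, C6, C2: C2 is a methylene end, and C5 keeps its methyl group and the changed group.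

For either member a barrier is the height above the reactant at its lowest located minimum; at 1.0 kcal/mol or less a gap counts as too close to call; each structure is the one optimised at B3LYP-D3(BJ)/def2-SVP, whatever the level of its energy; the kind of energy and the medium stay the same throughout: electronic energy, in the gas phase.

At M06-2X/def2-TZVP, the isobutyl member has a barrier of 34.0 kcal/mol and the 4-cyanophenyl member one of 29.8 kcal/mol; between the two lies a gap of 4.2 kcal/mol, the 4-cyanophenyl member being the lower.

At ωB97M-V/def2-TZVP one finds a barrier of 36.0 kcal/mol for the isobutyl member and of 32.6 kcal/mol for the 4-cyanophenyl member; between the two lies a gap of 3.4 kcal/mol, the 4-cyanophenyl member being the lower.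

The change from M06-2X/def2-TZVP to ωB97M-V/def2-TZVP moves the isobutyl member's barrier by +2.0 kcal/mol and the 4-cyanophenyl member's by +2.8 kcal/mol; with its sign, as the 4-cyanophenyl member's barrier less the isobutyl member's, the gap reads -4.2 kcal/mol and then -3.4 kcal/mol: a move of 0.8 kcal/mol.

Across 397 counted pairs of 293 reactions in this class, barriers move by 2.1 kcal/mol in the median, gaps by 0.2 kcal/mol, each taken without its sign; in eight of ten pairs the gap moves by 0.4 kcal/mol at most; among the 240 pairs with a called gap at M06-2X/def2-TZVP the order is the same at ωB97M-V/def2-TZVP for 227, the other way round for none and too close to call for 13; the count takes in this pair too.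

If a further pair of this class is in question, carry the gap over from M06-2X/def2-TZVP to ωB97M-V/def2-TZVP unchanged and allow 0.4 kcal/mol, which covers eight cases of ten; against a gap's 0.2 kcal/mol, a barrier's own median move is 2.1 kcal/mol: twice as much or more; how true either level is lies outside these numbers.

This pair's own move of the gap, 0.8 kcal/mol, lies beyond the 0.4 kcal/mol that covers eight cases of ten; the pair's order holds: the 4-cyanophenyl member has the lower barrier at M06-2X/def2-TZVP and at ωB97M-V/def2-TZVP.

How often such an estimate holds was counted on some computed cases of the class; for further cases it may hold less often.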